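The bonds to be made in `CO/[CH:4]=[CH:3]/CCC/[CH:8]=[CH:7]/[C:9](C(F)(F)F)=[CH2:6]>>CO[C@@H:4]1[CH2:6][C:9](C(F)(F)F)=[CH:7][C@@H:8]2CCC[C@H:3]21` are C6-C4 and C8-C3, and the drawing shows no bond broken outright. C4-C3 drops to a single bond, C7-C8 drops to a single bond and C6-C9 drops to a single bond, while C9-C7 rises to a double bond. In the reactant, C4 carries the methoxy group, C9 carries the trifluoromethyl group, C6 is a methylene end, and a chain of three methylene groups links C3 to C8. The product as drawn has a six-membered ring fused to a five-membered ring, with the trifluoromethyl group on a ring double bond and the methoxy group on a ring carbon.

As drawn, from left to right, this step is an intramolecular Diels-Alder reaction.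

At what level was the saddle point of this change located? The saddle point and the minima on both sides were optimised at B3LYP-D3(BJ)/def2-SVP in the gas phase, and at that saddle point the ring fusion is trans. Every other level is a single point on those geometries.

How high is the barrier at the level of the geometries? Energies are given in electronic energy at B3LYP-D3(BJ)/def2-SVP in the gas phase, unless something else is named, and a barrier is counted from the reactant at its lowest located minimum. The step has to cross a 25.9 kcal/mol barrier in electronic energy above the reactant at its lowest located minimum at B3LYP-D3(BJ)/def2-SVP in the gas phase.

What does the same saddle point cost at the other levels? The calculation returns a 34.6 kcal/mol barrier in electronic energy above the reactant at its lowest located minimum at B3LYP/6-31G(d)//B3LYP-D3(BJ)/def2-SVP in the gas phase. Then comes a 34.6 kcal/mol barrier in electronic energy above the reactant at its lowest located minimum at B3LYP/def2-SVP//B3LYP-D3(BJ)/def2-SVP in the gas phase. The remaining single point, with another functional and another basis set, gives a 26.8 kcal/mol barrier in electronic energy above the reactant at its lowest located minimum at PBE0-D3(BJ)/def2-TZVP//B3LYP-D3(BJ)/def2-SVP in the gas phase.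

What separates the two ends of the step, reactant and product, at each of these levels? At the level of the geometries, the step has a reaction energy in electronic energy between the separate, relaxed molecules of the two sides at B3LYP-D3(BJ)/def2-SVP in the gas phase that comes to -32.3 kcal/mol. The first single point yields a reaction energy in electronic energy between the separate, relaxed molecules of the two sides at B3LYP/6-31G(d)//B3LYP-D3(BJ)/def2-SVP in the gas phase that comes to -26.7 kcal/mol. The second yields a reaction energy in electronic energy between the separate, relaxed molecules of the two sides at B3LYP/def2-SVP//B3LYP-D3(BJ)/def2-SVP in the gas phase that comes to -26.8 kcal/mol. The third yields a reaction energy in electronic energy between the separate, relaxed molecules of the two sides at PBE0-D3(BJ)/def2-TZVP//B3LYP-D3(BJ)/def2-SVP in the gas phase that comes to -37.7 kcal/mol.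

How far does each barrier stand from the one at the level of the geometries? Going from B3LYP-D3(BJ)/def2-SVP to B3LYP/6-31G(d)//B3LYP-D3(BJ)/def2-SVP, in electronic energy in the gas phase, raises the barrier, counted from the reactant at its lowest located minimum, by 8.7 kcal/mol. What part does the dispersion term play in the barrier? At B3LYP-D3(BJ)/def2-SVP, in electronic energy, the D3(BJ) dispersion term lowers the barrier, counted from the reactant at its lowest located minimum, by 8.7 kcal/mol. And the remaining single point? Going from B3LYP-D3(BJ)/def2-SVP to PBE0-D3(BJ)/def2-TZVP//B3LYP-D3(BJ)/def2-SVP, in electronic energy in the gas phase, moves the barrier, counted from the reactant at its lowest located minimum, by 0.8 kcal/mol, which counts as about the same.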